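`[H]/N=[CH:4]/[C:2](O)=[CH:6]\[NH:7]C`

The bonds to be made and broken lie around C2, C4, C6 and N7 in this reaction: `[H]/N=[CH:4]/[C:2](O)=[CH:6]\[NH:7]C>>[H]/N=[CH:4]/[NH:7]C.O[C:2]#[CH:6]`. In this step a carbon-nitrogen bond forms, a carbon-carbon bond breaks, a carbon-nitrogen bond breaks and a carbon-carbon double bond becomes a triple bond; the steps of its class, steps that start from one molecule, taken from a public data set and computed anew, all share this pattern of bonds between the same elements. In the steps of one class the same bonds change and the same ones share an atom; the members have at most 10 non-hydrogen atoms. N7-C4 has to be made, while C2-C4 and N7-C6 have to be broken. The reactant is one open chain. At one end stands an imine: C4 bears one hydrogen and a double bond to a nitrogen that carries a hydrogen of its own, and its remaining link goes to C2. C2 bears a hydroxyl group and is double-bonded to C6. C6 bears one hydrogen and N7, an amine nitrogen with one hydrogen and a methyl group. Between N7 and C4 stand two atoms, C6 and C2, and the new bond joins these two ends of the chain. At the saddle point the reacting atoms form a ring of four atoms. One molecule goes in and two come out. One is an amidine, in which C4 bears N7 where it once bore C2. The other is ethynol, in which a triple bond joins C2 and C6, with the hydroxyl group on C2 and one hydrogen on C6. The geometries come from B3LYP-D3(BJ)/def2-SVP; the barriers, electronic energies in the gas phase, count from the minimum at the reactant end of the path. 95.7 kcal/mol at B3LYP/def2-SVP, 94.6 kcal/mol at B3LYP-D3(BJ)/def2-SVP: this step's barrier moves by -1.1 kcal/mol between the two. In its class, 56 steps computed alike, the same change comes to -0.1 kcal/mol in the median and to between -1.1 kcal/mol and +0.5 kcal/mol in eight of ten: this step lies at the lower edge of that span. Between B3LYP/def2-SVP and B3LYP-D3(BJ)/def2-SVP the class's median move is small, -0.1 kcal/mol: on a next step of this class computed alike it is the allowance that counts: 1.0 kcal/mol around the barrier at B3LYP/def2-SVP with the median added, as in eight of ten or more of these steps. Taken as it is, this step's barrier at B3LYP/def2-SVP misses the one at B3LYP-D3(BJ)/def2-SVP by 1.1 kcal/mol; adding the median gives 95.6 kcal/mol and leaves 1.0 kcal/mol: within the allowance. This step is itself among the 56 steps counted.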